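Bonds to track in `N#CC[C:9]1(CC#N)[CH2:7][C:1](=O)[CH2:6]1>>N#CC[C:9](CC#N)=[CH2:6].O=[C:1]=[CH2:7]`: C7-C9 and C6-C1 break, C7-C1 rises to a double bond, and C9-C6 rises to a double bond. The step drawn here, read from left to right, is a [2+2] cycloreversion of a cyclobutanone to a ketene and an alkene. On the left stands one molecule, `N#CC[C:9]1(CC#N)[CH2:7][C:1](=O)[CH2:6]1`, a four-membered ring ketone. C1 is its carbonyl carbon. C9 stands across the ring from C1 and carries two cyanomethyl groups, with a methylene between C9 and each cyano group. C6 and C7 are the two ring methylenes, and they bear hydrogens alone. As drawn, C6 and C7 are equivalent, and the labels alone decide which methylene ends up with C1 and which with C9. On the right stand two molecules. The ketene `[CH2:7]=[C:1]=O` is the unsubstituted parent, made of C7, C1 and the oxygen on C1, with C7 as its methylene end. The alkene `[CH2:6]=[C:9](CC#N)CC#N` has C6 as its methylene end and C9 as its substituted end, where both cyanomethyl groups sit. Neither product has a ring. C9 goes from a quaternary ring carbon to an alkene carbon, and C1 from a carbonyl carbon in a ring to the central carbon of the ketene. Geometries, harmonic frequencies and energies are all computed at B3LYP-D3(BJ)/def2-SVP in the gas phase; the two reaction energies told here are taken between the separate, relaxed molecules of the two sides, as the product side's energy less the reactant side's; throughout this class one molecule becomes two. This step's reaction energy is 27.4 kcal/mol in electronic energy and 23.0 kcal/mol with zero-point energy: a correction of -4.4 kcal/mol. Zero-point energy is what vibrations hold even at absolute zero; where one molecule splits, some of its vibrations turn into translation and rotation of the two parts, which takes from the product side's zero-point energy. Over 8,144 computed steps of every class in which one molecule becomes two (up to 24 non-hydrogen atoms), around a median of -3.8 kcal/mol, four in five of the corrections lie from -5.0 kcal/mol to -2.4 kcal/mol; where no class is known, take 3.8 kcal/mol off the electronic reaction energy and keep a margin of 1.4 kcal/mol. For the 53 steps counted in this class alone the correction has a median of -4.6 kcal/mol and spans -5.0 kcal/mol to -4.4 kcal/mol in four cases of five; the step told here stands at the upper end of that range. The class's rule gives a further step's reaction energy with zero-point energy as its electronic reaction energy less 4.6 kcal/mol, give or take 0.4 kcal/mol (how far that range reaches from its median); the two margins come from how far the corrections scatter; the error of the level itself is in neither. This step by the coarser rule: 23.6 kcal/mol, against 23.0 kcal/mol from the calculation, a gap of 0.6 kcal/mol, inside that rule's margin of 1.4 kcal/mol. With the class known, 27.4 kcal/mol less 4.6 kcal/mol comes to 22.8 kcal/mol, which leaves 0.2 kcal/mol to the computed 23.0 kcal/mol, inside the class's margin of 0.4 kcal/mol; the nearer estimate is the class's.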